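Which bonds change in `CC[C@@H:2]([C:9](C)=[O:8])[Si:1](C)(C)C>>CC/[CH:2]=[C:9](/C)[O:8][Si:1](C)(C)C`, and what sits at each reacting atom?

Si1-O8 has to be made and Si1-C2 has to be broken. The step drawn here, read from left to right, is a 1,3-shift of a silyl group from carbon to oxygen.

The reactant is a ketone with a trimethylsilyl group on the carbon next to the carbonyl group. Its carbon chain has five atoms: a methyl group, the carbonyl carbon C9, then C2, then the two carbons of the ethyl group. C9 carries the methyl group, a bond to C2 and a double bond to O8, and O8 has no other neighbour. C2 is a stereocentre as drawn, with four different substituents: a hydrogen, the ethyl group, C9 and Si1. The neighbours of Si1 are three methyl groups and C2. No atom carries a formal charge on either side of the arrow.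

The reacting atoms form an open chain, Si1, C2, C9, O8, with silicon and oxygen at its two ends. Si1-C2 breaks and Si1-O8 forms, and in the same step C2-C9 rises to a double bond while C9-O8 drops to a single bond. The hydrogen on C2, the ethyl group, the methyl group on C9 and the three methyl groups on silicon keep their places.

The product is a silyl enol ether, new in its Si1-O8 bond and its C2-C9 double bond. C2 now bears the hydrogen and the ethyl group and is no stereocentre, C9 bears the methyl group and O8, and the ethyl and methyl groups stand trans across the double bond as drawn.

B3LYP-D3(BJ)/def2-SVP, gas phase, for energies, geometries and harmonic frequencies alike; in this class one molecule passes through the saddle point, and both barriers count from the reactant at its lowest located minimum. Added here is the change in zero-point energy, the energy that a molecule's vibrations keep even at absolute zero. The barrier goes from 37.8 kcal/mol in electronic energy to 36.8 kcal/mol with zero-point energy: by -1.0 kcal/mol. In the 135 reactions counted for this class the median correction is -1.0 kcal/mol, four in five from -1.2 kcal/mol to -0.8 kcal/mol. Taking 1.0 kcal/mol off the electronic barrier of each of these reactions gave the one with zero-point energy to within 0.2 kcal/mol in at least four cases in five: the margin to keep. Here: 36.8 kcal/mol with the median correction, 36.8 kcal/mol by the calculation: 0.0 kcal/mol apart, inside the margin.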